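Start with what the drawing shows, and ask what it can settle. The phenyl member is `C/[N:8]=[N+:4](\C)[N-:7]c1ccccc1.Br[C:6]#[CH:3]>>C[N:8]1[N:4](C)[N:7](c2ccccc2)[C:6](Br)=[CH:3]1`, and the trifluoroacetyl member is `C/[N:8]=[N+:4](\C)[N-:7]C(=O)C(F)(F)F.Br[C:6]#[CH:3]>>C[N:8]1[N:4](C)[N:7](C(=O)C(F)(F)F)[C:6](Br)=[CH:3]1`. Each has a chain of three nitrogens, with a methyl group on N8 and another on the positively charged N4, while N7 bears the formal negative charge. The partner is bromoacetylene, with bromine on C6 and hydrogen on C3. The two new bonds are N8-C3 and N7-C6, and they close a ring of five atoms. One thing is changed: the group on N7. It sits directly on an atom that gains a bond.

What should that change do? The forecaster reasoned that the reaction would be governed by how easily the chain gives electron density from N7 into the alkyne. It reasoned that a phenyl ring would leave the lone pair on N7 largely available. It reasoned that a trifluoroacetyl group would pull the negative charge into its carbonyl and would weaken that donation. It reasoned that this delocalization would be partly given up once N7 bonded to C6. The forecaster concluded that the phenyl member would have the lower barrier, and it guessed a size for the gap.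

Energies are given in electronic energy at ωB97M-V/def2-TZVP//B3LYP-D3(BJ)/def2-SVP in the gas phase, unless something else is named, and a barrier is counted from the separated molecules. The blind forecast that the phenyl member would have the lower barrier does not hold: the barrier in electronic energy above the separated molecules at ωB97M-V/def2-TZVP//B3LYP-D3(BJ)/def2-SVP in the gas phase for the trifluoroacetyl member, 13.6 kcal/mol, is lower than that for the phenyl member, 15.1 kcal/mol. As for the margin, the blind forecast of 4.0 kcal/mol for the gap by which the phenyl member would lie below the other, both barriers taken in electronic energy above the separated molecules at ωB97M-V/def2-TZVP//B3LYP-D3(BJ)/def2-SVP in the gas phase, came out 5.5 kcal/mol too large. What, then, separates the two members in plain figures? The barrier in electronic energy above the separated molecules at ωB97M-V/def2-TZVP//B3LYP-D3(BJ)/def2-SVP in the gas phase of the phenyl member lies 1.5 kcal/mol above that of the trifluoroacetyl member.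

A barrier alone leaves the geometry open, so what has to be known next is the transition state, where the reacting atoms form a ring of five atoms. The group stands on N7, and the first question is how long the new bond at that atom is in each member. N7-C6 at the transition state of the phenyl member, 2.34 Å, is longer than that bond at the transition state of the trifluoroacetyl member, 2.28 Å. And at the other end of the chain? N8-C3 at the transition state of the phenyl member, 2.03 Å, is shorter than that bond at the transition state of the trifluoroacetyl member, 2.10 Å. How do the two distances stand to each other within one member? N7-C6 at the transition state of the phenyl member, 2.34 Å, is longer than N8-C3, 2.03 Å, and N8-C3 at the transition state of the trifluoroacetyl member, 2.10 Å, is shorter than N7-C6, 2.28 Å.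

Where on the path do these structures lie? The transition state is early in both members. How evenly do the two new bonds change? By bond order is meant the Wiberg bond order in the IAO basis, at B3LYP-D3(BJ)/def2-SVP. In those terms, the two members are about the same in the share of its change in bond order that N8-C3 has made and the share of its change in bond order that N7-C6 has made, all at the transition state.

Where does each member end up? The reaction energy in electronic energy between the separate, relaxed molecules of the two sides at ωB97M-V/def2-TZVP//B3LYP-D3(BJ)/def2-SVP in the gas phase for the trifluoroacetyl member, -62.8 kcal/mol, is lower than that for the phenyl member, -61.1 kcal/mol. Does the order of the two barriers hang on the method? The barrier in electronic energy above the separated molecules at B3LYP-D3(BJ)/def2-SVP in the gas phase for the phenyl member, 11.0 kcal/mol, is higher than that for the trifluoroacetyl member, 7.8 kcal/mol.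

Does the N8-C3 distance at the transition state go along with the barrier in this pair?

In this pair the lower barrier in electronic energy above the separated molecules at ωB97M-V/def2-TZVP//B3LYP-D3(BJ)/def2-SVP in the gas phase goes with the longer N8-C3 distance at the transition state.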